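Which bonds must break when the step `C[C:6]1(C)[CH2:2][C:7](=O)[N:8]1c1ccc([N+](=O)[O-])cc1>>C[C:6](C)=[CH2:2].O=[N+]([O-])c1ccc([N:8]=[C:7]=O)cc1` runs from left to right, and what barrier does the calculation give for it?

The step drawn here, read from left to right, is a [2+2] cycloreversion of a beta-lactam to an alkene and an isocyanate.

C2-C7 and C6-N8 have to break, and no bond forms between atoms that start apart. The reactant `C[C:6]1(C)[CH2:2][C:7](=O)[N:8]1c1ccc([N+](=O)[O-])cc1` holds a four-membered ring of C2, C6, N8 and C7, and the two bonds that break share no atom. The other two ring bonds, C2-C6 and N8-C7, are single as drawn. C6 is a quaternary carbon: it carries two methyl groups besides its ring bonds to C2 and N8. C2 is a methylene carbon between C6 and C7. C7 is the carbonyl carbon of the ring, with its oxygen outside the ring, and it links C2 to N8. N8 is an amide nitrogen with three bonds to carbon and no hydrogen: one each to C6 and C7, and one to a benzene ring that carries a nitro group para to N8. The ring opens into two molecules. C2-C6 rises to a double bond in the alkene `[CH2:2]=[C:6](C)C`, with C2 now a terminal methylene and C6 an alkene carbon bearing the two methyl groups. N8-C7 rises to a double bond in the isocyanate `O=[C:7]=[N:8]c1ccc([N+](=O)[O-])cc1`, where C7 is bonded to N8 and its oxygen alone, by two double bonds, and N8 bears C7 and the aryl ring.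

Gas phase, electronic energies, barriers from the reactant at its lowest located minimum; the geometries come from B3LYP-D3(BJ)/def2-SVP. This step's barrier reads 44.9 kcal/mol at B3LYP/def2-SVP and 46.5 kcal/mol at B3LYP-D3(BJ)/def2-SVP, a move by +1.6 kcal/mol. The class's own record, 46 steps computed alike: a median move of 0.0 kcal/mol, eight of ten from -0.4 kcal/mol to +0.3 kcal/mol: this step lies over the upper end of that span. A small median move, 0.0 kcal/mol: the allowance is what to mind; take what B3LYP/def2-SVP gives for the barrier of a next step computed alike, add the class's median, and the result estimates the B3LYP-D3(BJ)/def2-SVP barrier within an allowance of 0.4 kcal/mol: of the steps counted, eight of ten or more bear that out. Taken as it is, this step's barrier at B3LYP/def2-SVP misses the one at B3LYP-D3(BJ)/def2-SVP by 1.6 kcal/mol; the class's median added gives a sum of 44.9 kcal/mol, 1.6 kcal/mol away: outside the allowance. None of the 46 steps counted is this step.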